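Every bond stays in place across this step, and start and end share one drawing, with the same atoms, the same connections and the same stereocentres: `[C@H:9]1([CH2:8][CH2:2][CH2:4][N:7]([CH2:5]1)/[C:3](N)=[N:1]/[H])[CH2:6][C@H]1C(N(C(=O)N2CCN(CC2)C(=O)N(CCCCc2ccccc2)C)[C@@H]1C(=O)O)=O`

The moving part is the six-membered ring C9-C5-N7-C4-C2-C8. On this ring, N7 bears C3, which carries N1 and an amino group, and C9 bears C6. From C6 the chain runs to a four-membered lactam ring with a carboxylic acid, then through a urea to a piperazine, and on through a second urea to a phenylbutyl tail. The step is a piperidine ring passing out of its chair. A chair stands at the start and a twist-boat at the end. In the chair, C6 on C9 is equatorial. The source of both geometries and energies is OrbMol v2, which is a neural network potential.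

The forecaster began at N7, whose lone pair was taken to be delocalised into C3 and on to N1 and the amino group, leaving N7 almost flat. That flattening was thought to soften the ring around N7, which pointed to a barrier a little below that of plain cyclohexane, although the forecaster also charged a cost for keeping the torsions about N7-C3 near planar while C5 and C4 moved. Twisting the ring was judged able to ease a mild clash between the flat unit and the hydrogens on those carbons, which favoured a lower end energy. The substituent C6 was expected to stay pseudo-equatorial in the twist-boat and add only a small penalty. The forecaster pictured the transition region as half-chair-like, with eclipsing around C2, C8 and C9, away from the flat nitrogen, and let that eclipsing set most of the barrier. The lactam, urea and phenylbutyl tail was assumed to follow along, and any contact between the amidine hydrogens and the acid or carbonyl groups was assumed roughly to cancel.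

What does the step cost? Gas-phase electronic energy is meant, counted from the starting minimum. The computation shows a barrier of 5.9 kcal/mol. The path was traced from a single starting conformer. The step ends 3.2 kcal/mol above its start. The twist-boat then faces a barrier of 2.7 kcal/mol for the way back. The inverted chair lies beyond this step and was left out.

The geometry comes next, first for the ring and then for N7. At the saddle point the total pucker of the ring comes to 0.60 Å; it is 0.55 Å in the chair and 0.76 Å in the twist-boat. The sum of the three bond angles at N7 reads 358° in the transition structure, against about 355° in the chair and about 350° in the twist-boat. At the saddle point the twist about N7-C3 (zero when flat) comes to about 0°. The potential imitates ωB97M-V with def2-TZVPD.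

The verdicts remain. The guess of 9.8 kcal/mol for the barrier lay 3.9 kcal/mol too high. For the end minus the start the forecast was 4.6 kcal/mol, 1.4 kcal/mol too high.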